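Let us stand for a moment where the forecaster stood. It had no number of the calculation in hand: no energy, no length, no bond order. What it could see is this drawing, with the bonds that change marked on it, and we put the same drawing on the board: `COC(=O)[C:7]1=[C:3](OC(C)(C)C)[O:9][C:10](=[O:8])[C:6]1=[O:4]>>COC(=O)[C:7]([C:3](OC(C)(C)C)=[O:9])=[C:6]=[O:4].[C-:10]#[O+:8]`.

The step drawn here, read from left to right, is a loss of carbon monoxide from a furan-2,3-dione to an alpha-oxoketene.

Let us read the left side slowly. The reactant has a five-membered ring. That ring runs through C7, C3, O9, C10 and C6. C10 carries O8 and sits between O9 and C6, while C6 carries O4. The tert-butoxy group stands on C3 and the methyl ester on C7. Two bonds break, O9-C10 and C10-C6, and C10 leaves with O8 as carbon monoxide. On the part that stays, C7-C3 drops to a single bond, C3-O9 rises to a double bond and C6-C7 rises to a double bond, while on the part that leaves, C10-O8 rises to a triple bond.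

Now the forecaster's reasoning, as briefly as we can put it. The forecaster reasoned that the tert-butoxy group on C3 should push electron density into the ring and that the shift of the double bond should cost little. It reasoned that the methyl ester on C7 should stabilise the ketene. It also thought that the release of a stable diatomic should lower the demand. The forecaster concluded that breaking two bonds would still exact its price.

For the lengths, the forecaster argued that C10-C6 would be weak and polarized between its two carbonyl carbons. It expected that bond to be strongly stretched at the transition state because its cleavage would make the ketene directly. It expected O9-C10 to keep its lactone-type conjugation until late, with O9 still largely attached. The forecaster pictured one bond partly gone and the other scarcely begun. It concluded that the ketene geometry would be only partly developed and that the transition state would sit in the central region.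

With all of that on the board, we turn to the calculation and go straight to the saddle point. The optimised structure has a single imaginary frequency of 262i cm-1. We look at how the motion divides between the two bonds. O9-C10 makes up 33% of the stretching of the two breaking bonds in the imaginary mode, and C10-C6 makes up 67% of the stretching of the two breaking bonds in the imaginary mode.

How far has the departing carbon moved from the ring oxygen? We begin with an O9-C10 distance of 1.42 Å at the reactant end of the path, and then we arrive at an O9-C10 distance of 2.06 Å at the transition state. The forecast of 1.60 Å for O9-C10 was 0.46 Å too short.

And on the other side of that carbon? Here we begin with a C10-C6 distance of 1.56 Å at the reactant end of the path, and then we arrive at a C10-C6 distance of 2.05 Å at the transition state. The forecast of 2.10 Å for C10-C6 was 0.05 Å too long, which counts as a hit.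

Distances are one measure, and we want a second one. For that, the bond orders are of Wiberg's kind, in the IAO basis and the charges are IAO charges, at B3LYP-D3(BJ)/def2-SVP. At the saddle point we write down O9-C10 with a bond order of 0.24 at the transition state and C10-C6 with a bond order of 0.38. The part that stays shows O9-C3 with a bond order of 1.53, C6-C7 with a bond order of 1.39 and C7-C3 with a bond order of 1.09. The two carbonyl units show C10-O8 with a bond order of 2.39 and C6-O4 with a bond order of 1.97. O9-C10 stands at 74% of its change in bond order, and C10-C6 stands at 57% of its change in bond order. On average the two breaking bonds stand at 66% of their change in bond order, with a synchronicity of 0.87 at the transition state. The blind forecast that the transition state would be central does not hold: the saddle point is late.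

What happens to the charge on the three atoms around the two breaking bonds? The ring oxygen pairs a charge of -0.33 e on O9 at the reactant end of the path with a charge of -0.45 e on O9 at the transition state. The departing carbon pairs a charge of 0.47 e on C10 at the reactant end of the path with a charge of 0.28 e on C10 at the transition state. The carbon that stays as the ketene centre pairs a charge of 0.29 e on C6 at the reactant end of the path with a charge of 0.43 e on C6 at the transition state.

That leaves the energy, which we have kept for the end of the board. What follows is electronic energy at ωB97M-V/def2-TZVP on geometries from B3LYP-D3(BJ)/def2-SVP in the gas phase wherever nothing else is named, with each barrier counted from the minimum at the reactant end of the path. We want the two ends of the path written down before the saddle point. The calculation gives a reaction energy of 1.2 kcal/mol in electronic energy between the minima at the two ends of the path at ωB97M-V/def2-TZVP//B3LYP-D3(BJ)/def2-SVP in the gas phase. Now for the climb itself: the barrier in electronic energy above the minimum at the reactant end of the path in the gas phase, always with the saddle point and the minima on both sides as optimised at B3LYP-D3(BJ)/def2-SVP, comes to 21.1 kcal/mol at B3LYP-D3(BJ)/def2-SVP, 22.0 kcal/mol at M06-2X/6-31G(d), 27.0 kcal/mol at PBE0-D3(BJ)/def2-SVP, 22.1 kcal/mol at ωB97X-D/6-311+G(d,p) and 20.5 kcal/mol at ωB97M-V/def2-TZVP. The blind forecast of 30.0 kcal/mol for the barrier in electronic energy above the minimum at the reactant end of the path at ωB97M-V/def2-TZVP//B3LYP-D3(BJ)/def2-SVP in the gas phase was 9.5 kcal/mol too high.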